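Which bonds have to be made and broken in `CC[C@@:1]1(c2ccco2)[CH2:2][C:7](=O)[O:8]1>>CC[C:1](c1ccco1)=[CH2:2].O=[C:7]=[O:8]`? As drawn, from left to right, this step is a loss of carbon dioxide from a beta-lactone ([2+2] cycloreversion to an alkene). Take the list label by label. Two bonds break: C2-C7 and C1-O8. Two bonds that are already there change their order: C2-C1 rises to a double bond, and O8-C7 rises to a double bond. Do you need a new connection between atoms that stood apart? You do not: every pair bonded in the products is already bonded in the reactant.

Now look at the reactant itself. What do you have? A four-membered lactone ring made of C1, C2, C7 and O8. C7 is the carbonyl carbon, with its exocyclic oxygen attached by a double bond, and O8 is the ring oxygen, bonded to C1 and C7. What sits on the other two ring atoms? C2 is a methylene carbon with two hydrogens, lying between C1 and C7. C1 is a stereocentre: besides its ring bonds to C2 and O8, it bears an ethyl group and a furan ring, attached through the furan carbon next to the furan oxygen. Neither the ethyl group nor the furan ring has a bond on the list.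

And what do you get? Two molecules. In the alkene, the new double bond joins C1 and C2, with C2 as a methylene end and C1 no longer a stereocentre. In carbon dioxide, C7 bears two double bonds to oxygen, one of them to O8.

Counted from the reactant at its lowest located minimum: electronic energies, gas phase, geometries from B3LYP-D3(BJ)/def2-SVP throughout. This step's barrier is 33.0 kcal/mol at M06-2X/def2-TZVP and 33.3 kcal/mol at ωB97M-V/def2-TZVP: it moves by +0.3 kcal/mol. For that change the class's median is -0.6 kcal/mol over 167 steps computed alike; eight of ten lie between -1.2 kcal/mol and 0.0 kcal/mol; this step lies over the upper end of that span. A next step of this class computed alike: its barrier at M06-2X/def2-TZVP plus the class's median, give or take 0.6 kcal/mol, is what to expect at ωB97M-V/def2-TZVP: it held in eight of ten or more of these steps. This step's own sum, 32.4 kcal/mol, misses its barrier at ωB97M-V/def2-TZVP by 0.9 kcal/mol: more than the allowance; with nothing added the two barriers lie 0.3 kcal/mol apart; this step is one of the 167 steps counted.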